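Read from left to right, `C1CC[CH:8]=[N+:4]([O-:6])C1.FC(F)(F)[N:9]=[CH2:1]>>FC(F)(F)[N:9]1[O:6][N:4]2CCCC[C@@H:8]2[CH2:1]1` brings two small molecules together, and the groups at their reacting atoms can be read off the drawing. The nitrone `[O-:6][N+:4]1=[CH:8]CCCC1` is a six-membered ring with one nitrogen, N4. Next to N4 in that ring lies C8, which bears one hydrogen and a ring methylene group. N4 bears the oxygen O6 and a formal positive charge, and O6 carries a formal negative charge. The imine `[CH2:1]=[N:9]C(F)(F)F` is an open chain: its carbon C1 is a methylene end, and its nitrogen N9 bears the trifluoromethyl group.

As drawn, from left to right, this step is a 1,3-dipolar cycloaddition of a nitrone to an imine. This way round is one of two ways in which these two partners could add; calculation alone does not settle which way such partners take in an experiment.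

Two bonds form: C8-C1 joins the ring carbon of the nitrone to the methylene end of the imine, and O6-N9 joins the nitrone oxygen to the imine nitrogen. C8-N4 drops to a single bond, and C1-N9 drops to a single bond. The new ring in `FC(F)(F)[N:9]1[CH2:1][C@H:8]2CCCC[N:4]2[O:6]1` has five members and shares C8-N4 with the six-membered ring. C8 is now a stereocentre, drawn in one configuration; N9 bears the trifluoromethyl group, C1 and O6; and the formal charges on N4 and O6 are gone.

The two barriers are taken from the separated molecules; one level serves throughout, B3LYP-D3(BJ)/def2-SVP, for geometries and harmonic frequencies too; free energies are for ideal gases at 1 atm each, 298.15 K; in this class two molecules meet at the saddle point. A Gibbs free energy of activation adds to the electronic barrier the changes in zero-point energy, thermal enthalpy and, times minus the temperature, entropy. +15.1 kcal/mol: that is the correction of this step, whose barrier is 4.7 kcal/mol in electronic energy and 19.8 kcal/mol in free energy. Two molecules become one unit at the saddle point, so free motion turns into vibration: the entropy term alone comes to +14.1 kcal/mol. Over 65 counted steps of the class: a median correction of +15.0 kcal/mol, +14.4 kcal/mol to +15.8 kcal/mol for four in five; this step's correction lies inside that range. A margin of 0.8 kcal/mol around the electronic barrier plus 15.0 kcal/mol took in at least four in five of these steps: keep it for a further step. This step's own sum, 19.7 kcal/mol, misses the computed 19.8 kcal/mol by 0.1 kcal/mol: inside the margin.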